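The bonds to make and break, in `c12C(=CCCc1cccc2)C[N:2](C)C/C=C/c1ccccc1.C[CH2:5][Br:8]>>C[N@+:2](C/C=C/c1ccccc1)(CC1=CCCc2ccccc21)[CH2:5]C.[Br-:8]`: N2-C5 forms, C5-Br8 breaks. Those two bonds are the whole list of changes. In kind, the step is a substitution of halide by a tertiary amine.

Now what sits on the reacting atoms. N2 in the substrate is a neutral nitrogen with three carbon groups and no hydrogen. One group is a methyl. One is a methylene joined to a carbon-carbon double bond that carries a phenyl ring at its far carbon. The third is a methylene on an alkene carbon of a six-membered ring, and that ring is fused to a benzene ring. Neither double bond appears among the changes. C5 in the bromoethane carries Br8, a methyl group and two hydrogens. On the product side N2 bears four different carbon groups and a formal positive charge, and it is drawn as a stereocentre. Br8 stands alone as bromide with a formal negative charge.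

Open questions. How long are the two reacting bonds at the transition state? What are their bond orders there? Which partner gives up electrons?

For scale, the computation shows C5-Br8 measuring 1.96 Å at the reactant end, and beside it N2-C5 measuring 1.51 Å at the product end. The optimised saddle point has lengths of 2.01 Å for N2-C5 and 2.53 Å for C5-Br8 at the saddle.

A note for the next numbers: bond orders (Wiberg) and charges come from GFN2-xTB. The same saddle point carries N2-C5 with a bond order of 0.35 at the saddle and C5-Br8 with a bond order of 0.52.

Which way does electron density go between the partners? Computed, the substrate has given up charge at the saddle point, and the bromoethane has taken up charge at the transition state.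

Last question: how high is the climb to this saddle point?

The neural network potential OrbMol v2 yielded the energies and coordinates.

On energies, barriers count from the complex of both partners, as gas-phase electronic energy, unless noted.

For this step there is a barrier that comes to 27.6 kcal/mol. The path started from a single starting conformer. The potential mimics ωB97M-V in def2-TZVPD.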